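Question: what happens along the path of `Clc1ccc([C:4]#[N+:6][S-:5])cc1.C[C:1]#[C:7]C=O>>C[c:1]1[c:4](-c2ccc(Cl)cc2)[n:6][s:5][c:7]1C=O`, from the reactant end to the product end?

As drawn, from left to right, this step is a 1,3-dipolar cycloaddition of a nitrile sulfide to an alkyne.

Start with the groups on the reacting atoms. In the nitrile sulfide, C4 carries the chlorophenyl group and is joined to N6 by a drawn triple bond. N6 bears a positive formal charge and is bonded to S5, which bears a negative formal charge. So C4, N6 and S5 make a chain, with the aryl ring on the carbon end and nothing further on the sulfur end. In the alkyne, C1 and C7 are the two carbons of the drawn triple bond. C1 carries a methyl group and C7 carries an aldehyde group, so each alkyne carbon has one substituent and the two substituents differ. In the product as drawn, C4 is bonded to C1 and S5 is bonded to C7: C4-C1 and S5-C7 are the new bonds, two bonds form and none breaks. The chlorophenyl group stays on C4, the methyl group on C1 and the aldehyde group on C7. The carbon bearing the aldehyde group is therefore drawn next to sulfur, and the carbon bearing the methyl group next to C4. The product is drawn with a five-membered ring that holds one sulfur atom, one nitrogen atom and three carbon atoms. C4-N6 and C1-C7, both drawn triple on the left, now stand inside that ring.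

For the numbers that come now, energies are given in electronic energy at B3LYP-D3(BJ)/def2-SVP in the gas phase, unless something else is named, and a barrier is counted from the complex of the two partners. For the bonds, bond orders are Wiberg bond orders in the IAO basis and charges are IAO charges.

Where does the transition state lie? The transition state lies at 23% of the stretch of the path in which the bonds change. The atoms to look at are C4 with C1 and S5 with C7: at 24% of the stretch of the path in which the bonds change the electronic energy at B3LYP-D3(BJ)/def2-SVP in the gas phase is 17.0 kcal/mol above the complex of the two partners, with C4-C1 at 2.21 Å (bond order 0.29), S5-C7 at 2.73 Å (0.21).

How high is the barrier? The calculation gives a barrier of 17.0 kcal/mol in electronic energy above the complex of the two partners at B3LYP-D3(BJ)/def2-SVP in the gas phase. Beside it stands a barrier of 18.6 kcal/mol in electronic energy above the complex of the two partners at ωB97M-V/def2-TZVP//B3LYP-D3(BJ)/def2-SVP in the gas phase.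

Is the transition state early or late? Judged by how far the bond changes have come, the transition state is early.

Do the two new bonds change together or one after the other? C4-C1 is half changed at 41% of the stretch of the path in which the bonds change, and S5-C7 is half changed at 53% of that stretch.

How many stages does the path have? The path has a single stage.

Back to the two new bonds, C4-C1 and S5-C7: at 97% of the stretch of the path in which the bonds change the electronic energy at B3LYP-D3(BJ)/def2-SVP in the gas phase is 46.6 kcal/mol below the complex of the two partners, with C4-C1 at 1.47 Å (bond order 1.16), S5-C7 at 1.88 Å (1.06). The point at 97% of that stretch is not the path's end: its energy stands 21.6 kcal/mol above the minimum at the product end of the path. The step has a reaction energy in electronic energy between the minima at the two ends of the path at B3LYP-D3(BJ)/def2-SVP in the gas phase that comes to -68.2 kcal/mol. With the geometries unchanged, a better level, ωB97M-V/def2-TZVP, gives this step a reaction energy of -77.5 kcal/mol.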